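`[CH2:6]=[N+:2]=[N-:5].FC(F)(F)[C:7]#[N:3]>>FC(F)(F)[C:7]1=[N:3][N:5]=[N:2][CH2:6]1`

`C[CH:6]=[N+:2]=[N-:5].FC(F)(F)[C:7]#[N:3]>>C[C@H:6]1[N:2]=[N:5][N:3]=[C:7]1C(F)(F)F`

The two reactions drawn here belong to one class: read from left to right, each is a 1,3-dipolar cycloaddition of a diazo compound to a cyano group.

Both reactions use the same partner, trifluoroacetonitrile: a cyano group with a triple bond between C7 and N3, and a trifluoromethyl group on C7. Both also use the same three-atom diazo chain, with C6 double-bonded to N2 and N2 double-bonded to N5. N2 carries a formal plus charge and N5 a formal minus charge. The diazo compound is diazomethane in the hydrogen member and diazoethane in the methyl member. The two ends of the chain add across the cyano group: C6-C7 forms, and N5-N3 forms. No bond breaks as drawn. C6-N2 drops to a single bond, and C7-N3 goes from a triple to a double bond. The one change between the members sits directly on C6, an atom that gains a bond. The hydrogen member has two hydrogens there; the methyl member has one hydrogen and a methyl group. Each product is a neutral five-membered ring, with C6, N2, N5, N3 and C7 in that order around it. In the methyl product, C6 is a stereocentre, drawn as one configuration.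

Gaps of 1.0 kcal/mol or less are left uncalled; the geometries come from B3LYP-D3(BJ)/def2-SVP for both levels; the zero of both barriers is the separated molecules; the numbers compared are electronic energies in the gas phase. The hydrogen member comes to a barrier of 11.2 kcal/mol at M06-2X/def2-TZVP, the methyl member to one of 9.2 kcal/mol: the two lie 2.0 kcal/mol apart, and the methyl member has the lower barrier. The hydrogen member's barrier stands at 10.4 kcal/mol and the methyl member's at 8.2 kcal/mol at ωB97M-V/def2-TZVP: the two lie 2.2 kcal/mol apart, and the methyl member has the lower barrier. With the change of level the hydrogen member's barrier moves by -0.8 kcal/mol and the methyl member's by -1.0 kcal/mol; with its sign, as the methyl member's barrier less the hydrogen member's, the gap reads -2.0 kcal/mol and then -2.2 kcal/mol: a move of 0.2 kcal/mol. Across 47 counted pairs of 39 reactions in this class, 1.3 kcal/mol is the median size of a barrier's move and 0.4 kcal/mol that of a gap's; eight of ten gaps move by 1.2 kcal/mol or less; among the 37 pairs with a called gap at M06-2X/def2-TZVP the order is the same at ωB97M-V/def2-TZVP for 35, the other way round for none and too close to call for 2; the count takes in this pair too. As for a further pair of this class, what the gap is at M06-2X/def2-TZVP serves as the estimate at ωB97M-V/def2-TZVP, and eight of ten stay within 1.2 kcal/mol of that; the barriers themselves move at least twice as far: 1.3 kcal/mol in the median against 0.4 kcal/mol; the 1.2 kcal/mol comes from the spread of the gaps' moves and says nothing of the error of either level. For this pair the gap's move is 0.2 kcal/mol: within the 1.2 kcal/mol that covers eight cases of ten; the order of the two holds, with the methyl member the lower at M06-2X/def2-TZVP as at ωB97M-V/def2-TZVP.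

How often such an estimate holds was counted on some computed cases of the class; for further cases it may hold less often.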